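`N#Cc1cccc([C:6]#[N+:4][O-:9])c1.C[C:7](F)=[CH2:2]`

Two bonds have to be made here: C6-C7 forms and O9-C2 forms. Nothing is marked as breaking outright. Reading the drawn structures, C6-N4 drops to a double bond from a triple one, and C7-C2 drops to a single bond. The whole step, with labels, is `N#Cc1cccc([C:6]#[N+:4][O-:9])c1.C[C:7](F)=[CH2:2]>>C[C@@:7]1(F)[C:6](c2cccc(C#N)c2)=[N:4][O:9][CH2:2]1`.

Who brings what: `N#Cc1cccc([C:6]#[N+:4][O-:9])c1` carries the three-atom unit C6, N4, O9, with a formal plus on N4 and a formal minus on O9, hanging on a benzene ring that also holds a cyano group. `C[C:7](F)=[CH2:2]` brings C7 and C2; C7 bears both the methyl group and the fluorine, C2 is the methylene end. In the product `C[C@:7]1(F)[CH2:2][O:9][N:4]=[C:6]1c1cccc(C#N)c1` the substituted carbon C7 sits next to C6, and the methylene carbon C2 sits on O9. At the saddle point the reacting atoms form a ring of five atoms.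

The saddle point and the minima on both sides were optimised at B3LYP-D3(BJ)/def2-SVP in the gas phase; every other level is a single point on those geometries. Questions for myself: how high is the barrier at the geometry's own level? What do the other four levels give for it? How exothermic is the ring closure at each of them?

Convention for these notes: what follows is electronic energy at B3LYP-D3(BJ)/def2-SVP in the gas phase wherever nothing else is named, with each barrier counted from the separated molecules.

Barriers, going level by level through the names: on the geometries optimised at B3LYP-D3(BJ)/def2-SVP, the saddle point's and those of the minima on both sides, the barrier in electronic energy above the separated molecules in the gas phase comes to 13.1 kcal/mol at B3LYP-D3(BJ)/def2-SVP, 10.8 kcal/mol at B3LYP-D3(BJ)/6-31G(d), 16.5 kcal/mol at M06-2X/6-31G(d), 16.6 kcal/mol at PBE0-D3(BJ)/def2-TZVP and 18.6 kcal/mol at ωB97X-D/6-311+G(d,p).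

Now the reaction energies, same order. For the geometry's own level I have a reaction energy of -41.4 kcal/mol in electronic energy between the separate, relaxed molecules of the two sides at B3LYP-D3(BJ)/def2-SVP in the gas phase. The next entry is a reaction energy of -45.5 kcal/mol in electronic energy between the separate, relaxed molecules of the two sides at B3LYP-D3(BJ)/6-31G(d)//B3LYP-D3(BJ)/def2-SVP in the gas phase. Then comes a reaction energy of -51.3 kcal/mol in electronic energy between the separate, relaxed molecules of the two sides at M06-2X/6-31G(d)//B3LYP-D3(BJ)/def2-SVP in the gas phase. After that the calculation has a reaction energy of -44.2 kcal/mol in electronic energy between the separate, relaxed molecules of the two sides at PBE0-D3(BJ)/def2-TZVP//B3LYP-D3(BJ)/def2-SVP in the gas phase. The fifth entry is a reaction energy of -45.0 kcal/mol in electronic energy between the separate, relaxed molecules of the two sides at ωB97X-D/6-311+G(d,p)//B3LYP-D3(BJ)/def2-SVP in the gas phase.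

Finally the shifts of the barrier against the geometry's own level, again in that order, one per line of my notes. Set against B3LYP-D3(BJ)/def2-SVP, B3LYP-D3(BJ)/6-31G(d)//B3LYP-D3(BJ)/def2-SVP lowers the barrier, counted from the separated molecules, by 2.3 kcal/mol, both in electronic energy in the gas phase. Set against B3LYP-D3(BJ)/def2-SVP, M06-2X/6-31G(d)//B3LYP-D3(BJ)/def2-SVP raises the barrier, counted from the separated molecules, by 3.4 kcal/mol, both in electronic energy in the gas phase. Set against B3LYP-D3(BJ)/def2-SVP, PBE0-D3(BJ)/def2-TZVP//B3LYP-D3(BJ)/def2-SVP raises the barrier, counted from the separated molecules, by 3.5 kcal/mol, both in electronic energy in the gas phase. Set against B3LYP-D3(BJ)/def2-SVP, ωB97X-D/6-311+G(d,p)//B3LYP-D3(BJ)/def2-SVP raises the barrier, counted from the separated molecules, by 5.6 kcal/mol, both in electronic energy in the gas phase.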